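The first reaction is `C/[C:3](N)=[N:7]\[NH:1][CH:10]=O>>C[C@:3]1(N)[N:7]([CH:10]=O)[NH:1]1`, and the second reaction is `O=[C:11]=[CH2:6].C=[CH:2][C:5](=O)C#N>>C=[CH:2][C:11](=O)[CH2:6][C:5](=O)C#N`. Between the first reaction, a formyl shift that closes a three-membered ring inside one molecule, and the second reaction, the insertion of ketene into a carbon-carbon bond of a vinyl ketone with a cyano group on its carbonyl carbon, which has the higher barrier in electronic energy, which in free energy, and by how much does the gap between them change?

Start with the first reaction, the way I read any new substrate. The starting material is one open chain. C3 carries a methyl group and an amino group, and it is joined by a double bond to N7. N7 is bonded to N1, and N1 keeps its own hydrogen and holds a formyl group through C10. Read along the chain, that is a carbon-nitrogen double bond, a nitrogen-nitrogen single bond, and a carbonyl at the other end.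

The plain way to see the change is to follow the formyl group. C10-N7 forms and N1-C10 breaks, which walks the formyl group from one nitrogen to its neighbour. N1-C3 forms, and that new bond ties N1 back to C3. C3-N7 drops to a single bond. What is there at the end that was not there at the start is a three-membered ring of C3, N7 and N1, with two nitrogens and one carbon in it. C3 now holds four single bonds, to the methyl group, the amino group, N7 and N1, and it is a stereocentre as drawn. N1 still has its hydrogen, N7 now bears the formyl group, and the bond between the two nitrogens stays in place. C10 keeps its hydrogen and its oxygen. The methyl and amino groups are onlookers. Count the atoms on both sides: nothing is lost and nothing is added, and the product is an isomer of the starting chain. At the saddle point the reacting atoms form a ring of four atoms, N1, C3, N7 and C10 in that order.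

The second reaction brings two molecules. Ketene is the partner with two carbons: C6 is a methylene end, joined by a double bond to C11, and C11 carries a double bond to oxygen. The other molecule has a vinyl group whose inner carbon is C2, bonded to C5, a carbonyl carbon that also bears a cyano group.

The plain way to see this one is to follow the old bond between the vinyl group and the carbonyl. C5-C2 breaks. C6-C5 forms and C11-C2 forms, and the two ketene carbons now stand between C5 and C2. C6-C11 drops to a single bond. Reading the product along its chain: the vinyl group, C11 with its carbonyl oxygen, the methylene C6, C5 with its carbonyl oxygen, then the cyano group. Two carbonyl groups that began in separate molecules now have one methylene between them. The vinyl group and the cyano group come through untouched. Every atom of both molecules is in the one product, and there is no ring in it. At the saddle point the reacting atoms form a ring of four atoms, C6, C5, C2 and C11 in that order.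

Laid next to each other, the two reactions share a plan. In each, two bonds form, one bond breaks, and one double bond drops to a single bond. In each, a carbonyl carbon changes its neighbour, and the reacting atoms make a ring of four atoms at the saddle point. They part in other ways too. The first reaction makes and breaks bonds between carbon and nitrogen, the second between carbon and carbon. The first ends in a ring, the second in an open chain. For the count at the start, the second reaction starts from two molecules, the first reaction from one; in neither is a hydrogen among the atoms whose bonds form or break.

The level is ωB97M-V/def2-TZVP on geometries from B3LYP-D3(BJ)/def2-SVP in the gas phase throughout; the first reaction's barriers are counted from the minimum at the reactant end of the path, the second's from the separated molecules. Temperature 298.15 K; zero-point and thermal terms from a frequency calculation at B3LYP-D3(BJ)/def2-SVP. The first reaction's barrier in kcal/mol: electronic energy 64.7; with zero-point energy 63.2; enthalpy 62.5; free energy (harmonic, 1 atm) 64.4; free energy (low modes after Grimme, 1 M) 64.2. From electronic energy to free energy, the second reaction's barrier in kcal/mol reads 50.8 (electronic energy), 51.7 (zero-point energy added), 50.7 (enthalpy), 63.5 (free energy, harmonic, 1 atm), 62.0 (free energy, low modes after Grimme, 1 M). One molecule goes in on the first side and two on the second. From 1 atm to 1 M: the second reaction's free-energy barrier, in which two molecules become one saddle point, falls by 1.9 kcal/mol at 298.15 K (RT ln 24.46); the first reaction's, in which one species goes in, stays as it is. Apart from the standard state, the last step moves the first reaction's barrier by about -0.1 and the second's by about +0.3 kcal/mol: the low modes' treatment after Grimme.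

Set the ring closure next to the insertion, and zero-point energy shifts the first reaction's barrier by -1.5 and the second reaction's by +0.9 kcal/mol; 2.4 kcal/mol lies between the two steps, and the lower one is the first reaction's. For the formyl shift and the ketene insertion, in electronic energy the first reaction's barrier is the higher by 13.9 kcal/mol, in free energy (low modes after Grimme, 1 M) by 2.2 kcal/mol: the gap has shrunk by 11.7 kcal/mol. The single chain of the first reaction and the ketene pair of the second now go through the same ladder, rung by rung. Step by step, the first reaction's barrier less the second's changes by -2.4 with zero-point energy, by +0.3 on the way to enthalpy, by -10.9 on the way to free energy and by +1.3 kcal/mol in the last step: together -11.7 kcal/mol, from +13.9 kcal/mol in electronic energy to +2.2 kcal/mol in free energy (low modes after Grimme, 1 M); a plus raises the first reaction's barrier against the second's. No other step moves the gap as far as the step to free energy does; what the step to free energy gives, the last step takes back in part. Back at the two drawings, one chain on one side and a pair on the other, from enthalpy to free energy (harmonic, 1 atm) the second reaction's barrier shifts by +12.8 and the first reaction's by +1.9 kcal/mol; 10.9 kcal/mol lies between the two steps, and the higher one is the second reaction's. The chain of the first reaction is one molecule going in and still one structure at its saddle point. Of the first reaction's step of +1.9 kcal/mol from enthalpy to free energy (harmonic, 1 atm), translation gives 0.0, rotation +0.1, the vibrations +1.8 kcal/mol. Ketene and its partner are two molecules that have become one structure at the saddle point. The second reaction: translation +10.7, rotation +4.9, vibrations -2.8 kcal/mol: together the step of +12.8 kcal/mol from enthalpy to free energy (harmonic, 1 atm). With the chain and the pair in view, translation and rotation, the motion of whole molecules, move the second reaction's barrier by +15.6 and the first reaction's by +0.1 kcal/mol: in the second reaction the vibrations give back a part of what the lost motion costs. In our own pair, a lone chain and two molecules that meet, the step from enthalpy to free energy is the higher for the reaction from two molecules, as in 100 of 100 pairs of this kind. Where two molecules must meet, the saddle point has less freedom of motion than the separate molecules; the entropy lost, times the temperature, adds to the free-energy barrier.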